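`COC(=O)[C:1]1=[CH:5][C@@H:8]2[C@@H](CC#N)C[C@H:3]1[O:7][C:2]2=O`

Notes to self on this one. The ester group sits on C1, and C1 is double-bonded to C5 and singly bonded to C3. C3 carries the lactone oxygen O7, while C8 carries the lactone carbonyl carbon C2, so the O7-C2 unit bridges C3 and C8. The side chain ending in the cyano group sits on the ring carbon next to C8.

As drawn: `COC(=O)[C:1]1=[CH:5][C@@H:8]2[C@@H](CC#N)C[C@H:3]1[O:7][C:2]2=O>>COC(=O)[C:1]1=[CH:3]C[C@H](CC#N)[CH:8]=[CH:5]1.O=[C:2]=[O:7]`.

The step drawn here, read from left to right, is a retro-Diels-Alder loss of carbon dioxide from the bicyclic adduct of a 2-pyrone and an alkene.

C8-C2 and C3-O7 break. C8-C5 and C1-C3 rise to double bonds, O7-C2 rises to a double bond, and C5-C1 drops to a single bond.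

The forecaster reasoned that both breaking bonds would need to stretch at the saddle point. It thought that forming carbon dioxide would be a poor partner there. The forecaster reasoned that the ester group should stabilise the transition state through conjugation with the developing diene. It expected the loss of the bicyclic framework to help as well. For the overall energy, the forecaster judged that free carbon dioxide and a conjugated diene ester should be very stable products. It reasoned that two sigma bonds would be traded for two new pi bonds. It expected a clearly downhill step in electronic energy, though short of an enormous one.

Now the calculation. Barriers are counted from the reactant at its lowest located minimum; unless something else is named they are given in electronic energy, in the gas phase, at ωB97M-V/def2-TZVP//B3LYP-D3(BJ)/def2-SVP. The saddle point stands at a barrier of 37.8 kcal/mol in electronic energy above the reactant at its lowest located minimum at ωB97M-V/def2-TZVP//B3LYP-D3(BJ)/def2-SVP in the gas phase.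

The blind forecast of 31.0 kcal/mol for the barrier in electronic energy above the reactant at its lowest located minimum at ωB97M-V/def2-TZVP//B3LYP-D3(BJ)/def2-SVP in the gas phase came out 6.8 kcal/mol too low.

Walking through the kinds of energy, the next stop is a barrier of 35.0 kcal/mol in electronic energy with zero-point energy above the reactant at its lowest located minimum at ωB97M-V/def2-TZVP//B3LYP-D3(BJ)/def2-SVP in the gas phase. Enthalpy comes in as a barrier of 35.4 kcal/mol in enthalpy above the reactant at its lowest located minimum at ωB97M-V/def2-TZVP//B3LYP-D3(BJ)/def2-SVP in the gas phase. Harmonic free energy has a barrier of 34.6 kcal/mol in free energy (harmonic, 1 atm) above the reactant at its lowest located minimum at ωB97M-V/def2-TZVP//B3LYP-D3(BJ)/def2-SVP in the gas phase.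

The low-mode treatment after Grimme places each vibration's entropy between that of a harmonic oscillator and that of a free rotor, the softer the vibration the closer to the rotor, while zero-point energy and enthalpy stay harmonic. With that treatment and the standard state switched, the entry is a barrier of 34.6 kcal/mol in free energy (low modes after Grimme, 1 M) above the reactant at its lowest located minimum at ωB97M-V/def2-TZVP//B3LYP-D3(BJ)/def2-SVP in the gas phase.

On to the method. Keeping the structures of the saddle point and of the minima on both sides as B3LYP-D3(BJ)/def2-SVP gave them, the barrier in electronic energy above the reactant at its lowest located minimum in the gas phase is 31.4 kcal/mol at B3LYP-D3(BJ)/def2-SVP, 28.9 kcal/mol at B3LYP-D3(BJ)/def2-TZVP, 40.0 kcal/mol at M06-2X/6-31G(d), 35.0 kcal/mol at PBE0-D3(BJ)/def2-TZVP and 37.8 kcal/mol at ωB97M-V/def2-TZVP.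

Solvent comes at the end: going from the gas phase to the SMD (solvation model based on density) continuum model of acetonitrile at B3LYP-D3(BJ)/def2-SVP, in electronic energy, moves the barrier, counted from the reactant at its lowest located minimum, by 0.4 kcal/mol, which counts as about the same.

Where does the step lead? The path ends with a reaction energy in electronic energy between the minima at the two ends of the path at ωB97M-V/def2-TZVP//B3LYP-D3(BJ)/def2-SVP in the gas phase that comes to -5.7 kcal/mol. The calculation also has a reaction energy in electronic energy between the separate, relaxed molecules of the two sides at ωB97M-V/def2-TZVP//B3LYP-D3(BJ)/def2-SVP in the gas phase that comes to -3.0 kcal/mol.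

The blind forecast of -13.0 kcal/mol for the reaction energy in electronic energy between the separate, relaxed molecules of the two sides at ωB97M-V/def2-TZVP//B3LYP-D3(BJ)/def2-SVP in the gas phase came out 10.0 kcal/mol too low.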